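I begin with what the forecaster could see. It had the two reactants, `C=[C:5](C)[C:7](=O)O` and `C[C:6](=O)[NH2:9]`. It had the two products, `C=[C:5](C)[C:6](C)=O` and `O=[C:7](O)[NH2:9]`. It was told which bonds change. It had no energy, no length and no bond order of the calculation.

I read the drawings myself before going on. In the acid, C5 carries a methylene end, a methyl group and the carboxyl carbon C7. In the amide, C6 carries a methyl group, an oxygen and the nitrogen N9. In the products the partners are swapped. C6-C5 forms. N9-C7 forms. C7-C5 breaks. C6-N9 breaks. Four atoms, four bonds, and the reacting atoms form a ring of four atoms at the transition state.

Now the forecaster's reasoning. The forecaster reasoned that two strong single bonds must give way inside one tight ring of closed-shell partners. It expected such an exchange to be electronically unfavourable and therefore costly. The forecaster thought that the lone pair on N9 could reach for C7 and soften the climb somewhat. It reasoned that C6 might take on acylium-like character while it is handed from nitrogen to C5. The forecaster argued that giving up a conjugated carbon-carbon bond and the amide's delocalisation would cost a good deal all the same. From this it expected a very high barrier.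

On the look of the saddle point, the forecaster reasoned that one conjugated carbonyl system is exchanged for another on each side. It expected the energy change of the reaction to be small, so it guessed a central transition state.

On the lengths, the forecaster pictured C5 as a centre suspended between the two carbonyl carbons. Both of its changing bonds should then be considerably stretched. The forecaster expected the forming C6-C5 contact to be somewhat longer than the breaking C7-C5 bond.

That is all the forecast commits to. I turn to the calculation.

The RGD1 data set gives the saddle point and the energies: electronic energies at B3LYP-D3/TZVP in the gas phase, each side as the set optimised it, each molecule on its own. Ours, on the set's geometries, are the bond orders (Wiberg, IAO basis) and the IAO charges, at B3LYP-D3(BJ)/def2-SVP. The set assigned the saddle point to this reaction with a trained classifier, and it reports no path followed from it at a DFT level.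

I take geometry before energy. I ask about the new carbon-carbon contact. The optimised saddle point has C6-C5 measuring 2.08 Å at the transition state. On this distance, the forecast of 2.02 Å for C6-C5 is 0.06 Å shorter than the calculated value and counts as a hit.

Next comes the old carbon-carbon bond at the same carbon. Here the structure shows C7-C5 measuring 2.03 Å. The forecast of 1.90 Å for C7-C5 is 0.13 Å shorter than the calculated value and counts as a hit.

The two bonds at nitrogen complete the ring. I find N9-C7 measuring 1.51 Å and C6-N9 measuring 1.63 Å.

Lengths are one view. Bond orders are another. For the two forming bonds, the bond order of C6-C5 at the transition state, 0.37, is smaller than that of N9-C7, 0.81. For the two breaking bonds, the bond order of C6-N9 at the transition state, 0.68, is larger than that of C7-C5, 0.40.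

How far has each bond come? I go through them one at a time. On the forming pair: C6-C5 stands at 37% of its change in bond order at the transition state, and N9-C7 stands at 68% of its change in bond order. On the breaking pair: C7-C5 stands at 60% of its change in bond order, and C6-N9 stands at 44% of its change in bond order. Two direct comparisons can be made. At the transition state, N9-C7 is further along than C6-C5. Likewise, at the transition state, N9-C7 is further along than C6-N9.

Then the ring as a whole. The four forming and breaking bonds have made 52% of their change in bond order on average at the transition state. As to where the saddle point sits between the two sides: the blind forecast that the transition state would be central holds: this is a central transition state.

Now the energies. I take the balance of the two sides before the height. The products and reactants are separated by an 11.3 kcal/mol reaction energy. For the way back, the calculation has a reverse barrier above the separate products that comes to 68.0 kcal/mol. The forward climb is what remains. It comes out as a 79.3 kcal/mol barrier above the separate reactants. Set against that height, the blind forecast of 88.0 kcal/mol for the barrier lies 8.7 kcal/mol over the calculated value.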